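`FC(F)(F)[C:6]#[CH:1].C[B:3](C)[Br:2]`

Notes to self: one saddle point, several levels. On the alkyne, C6 carries the trifluoromethyl group and C1, at the other end of the triple bond, carries a hydrogen. Boron B3 holds two methyl groups and the bromine Br2. The step as drawn is `FC(F)(F)[C:6]#[CH:1].C[B:3](C)[Br:2]>>C[B:3](C)/[CH:1]=[C:6](/C(F)(F)F)[Br:2]`. As drawn, from left to right, this step is a haloboration of an alkyne, boron and the halogen adding to one side over four centres.

Reading the two sides: two new bonds form, C1-B3 and C6-Br2, and B3-Br2 breaks. The right side has a double bond between C1 and C6 where the left side has a triple bond. Boron now sits on C1, still with its two methyl groups, and C1 keeps its hydrogen. The bromine sits on C6, beside the trifluoromethyl group.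

How high is the saddle point that joins these two sides, and what energy separates the sides themselves? How far does each number differ from one level to another on the same structures? The saddle point and the minima on both sides were optimised at B3LYP-D3(BJ)/def2-SVP, and every other level here is a single point on those structures.

Energies are given in electronic energy at B3LYP-D3(BJ)/def2-SVP in the gas phase and a barrier is counted from the separated molecules, unless something else is named. For the geometry's own level, the calculation gives a 16.0 kcal/mol barrier in electronic energy above the separated molecules at B3LYP-D3(BJ)/def2-SVP in the gas phase. Between the two sides of the step it finds a reaction energy of -23.5 kcal/mol in electronic energy between the separate, relaxed molecules of the two sides at B3LYP-D3(BJ)/def2-SVP in the gas phase.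

Order for the single points: B3LYP/6-31G(d), then PBE0-D3(BJ)/def2-SVP, which keeps the basis set of the reference, then ωB97M-V/def2-TZVP and ωB97X-D/def2-TZVP, which share theirs.

The first of these yields a 21.5 kcal/mol barrier in electronic energy above the separated molecules at B3LYP/6-31G(d)//B3LYP-D3(BJ)/def2-SVP in the gas phase. For the two sides, the entry is a reaction energy of -18.1 kcal/mol in electronic energy between the separate, relaxed molecules of the two sides at B3LYP/6-31G(d)//B3LYP-D3(BJ)/def2-SVP in the gas phase. With B3LYP-D3(BJ)/def2-SVP as the reference, B3LYP/6-31G(d)//B3LYP-D3(BJ)/def2-SVP gives a barrier, counted from the separated molecules, that is 5.5 kcal/mol higher, in electronic energy in the gas phase.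

What about the next name on the list? The same structures return a 13.0 kcal/mol barrier in electronic energy above the separated molecules at PBE0-D3(BJ)/def2-SVP//B3LYP-D3(BJ)/def2-SVP in the gas phase. The step as a whole comes out with a reaction energy of -26.7 kcal/mol in electronic energy between the separate, relaxed molecules of the two sides at PBE0-D3(BJ)/def2-SVP//B3LYP-D3(BJ)/def2-SVP in the gas phase. With B3LYP-D3(BJ)/def2-SVP as the reference, PBE0-D3(BJ)/def2-SVP//B3LYP-D3(BJ)/def2-SVP gives a barrier, counted from the separated molecules, that is 3.0 kcal/mol lower, in electronic energy in the gas phase.

Now the pair with the shared basis set. Its first member assigns the saddle point an 18.8 kcal/mol barrier in electronic energy above the separated molecules at ωB97M-V/def2-TZVP//B3LYP-D3(BJ)/def2-SVP in the gas phase. Its entry for the two sides is a reaction energy of -20.3 kcal/mol in electronic energy between the separate, relaxed molecules of the two sides at ωB97M-V/def2-TZVP//B3LYP-D3(BJ)/def2-SVP in the gas phase. With B3LYP-D3(BJ)/def2-SVP as the reference, ωB97M-V/def2-TZVP//B3LYP-D3(BJ)/def2-SVP gives a barrier, counted from the separated molecules, that is 2.8 kcal/mol higher, in electronic energy in the gas phase.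

Last on the list, the single point on the saddle point and minima returns a 21.4 kcal/mol barrier in electronic energy above the separated molecules at ωB97X-D/def2-TZVP//B3LYP-D3(BJ)/def2-SVP in the gas phase. For the sides of the step there is a reaction energy of -20.8 kcal/mol in electronic energy between the separate, relaxed molecules of the two sides at ωB97X-D/def2-TZVP//B3LYP-D3(BJ)/def2-SVP in the gas phase. With B3LYP-D3(BJ)/def2-SVP as the reference, ωB97X-D/def2-TZVP//B3LYP-D3(BJ)/def2-SVP gives a barrier, counted from the separated molecules, that is 5.4 kcal/mol higher, in electronic energy in the gas phase.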